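Notes to self, written so that I can pick this series up cold. Start with the drawing and with what sits on the atoms that react. The cyano member serves as the example: `C[C:8]#[N+:1][N-:6]c1ccc(C#N)cc1.[CH2:2]=[O:4]>>C[C:8]1=[N:1][N:6](c2ccc(C#N)cc2)[CH2:2][O:4]1`. The first partner holds a chain of three atoms, C8, N1 and N6. C8 carries a methyl group, and that methyl is its one substituent. N1 sits in the middle of the chain with a formal positive charge and has no group of its own. N6 carries a formal negative charge and a benzene ring. The second partner is formaldehyde, `[CH2:2]=[O:4]`, with two hydrogens on C2 and O4 bonded to C2 alone.

Two bonds form: C8-O4 and N6-C2. The two ends of the chain take up the two ends of formaldehyde. The product ring holds five atoms: C8, N1, N6, C2 and O4. As drawn, C8-N1 is triple in the reactant and double in the product, and O4-C2 drops to a single bond.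

What differs from member to member is one group, and it stands away from the reacting atoms. It sits on the benzene ring, para to the ring carbon that holds N6, and it touches neither C8 nor N1 nor N6 directly. The cyano partner is already in the reaction above. The nitro member starts from `CC#[N+][N-]c1ccc([N+](=O)[O-])cc1`, the methoxy member from `CC#[N+][N-]c1ccc(OC)cc1`, and the fluoro member from `CC#[N+][N-]c1ccc(F)cc1`. Formaldehyde is the same throughout. Sorted by the atom that joins the group to the ring, the four are all different: carbon for cyano, nitrogen for nitro, oxygen for methoxy, fluorine for fluoro. Sorted by the bonds inside the group, they fall into two pairs: the cyano and nitro groups contain multiple bonds, and the methoxy and fluoro groups have none. I keep those two pairs for the comparisons further down.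

Open questions, then. How high is the barrier in each member? Which other quantity changes from member to member along with it: the reaction energy, a length at the saddle point, a charge on a reacting atom? I take them one at a time.

Energies need their convention. Here the level is ωB97M-V/def2-TZVP//B3LYP-D3(BJ)/def2-SVP in the gas phase, energies are told in electronic energy and a barrier is measured from the separated molecules, save where something else is named. How high, then? The calculation lines the four up in rising order of the barrier in electronic energy above the separated molecules at ωB97M-V/def2-TZVP//B3LYP-D3(BJ)/def2-SVP in the gas phase: the fluoro member, -1.5 kcal/mol, and the methoxy member, -1.4 kcal/mol, and the cyano member, -1.2 kcal/mol, and the nitro member, -0.8 kcal/mol, about the same. Across the series that makes a range of 0.7 kcal/mol between the lowest and the highest value of the barrier in electronic energy above the separated molecules at ωB97M-V/def2-TZVP//B3LYP-D3(BJ)/def2-SVP in the gas phase in the series.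

Now the reaction energy, counted from the two separate partners to the ring. Going from one side to the other, the calculation places the four in rising order of the reaction energy in electronic energy between the separate, relaxed molecules of the two sides at ωB97M-V/def2-TZVP//B3LYP-D3(BJ)/def2-SVP in the gas phase: the fluoro member, -62.5 kcal/mol, and the methoxy member, -62.5 kcal/mol, and the cyano member, -62.2 kcal/mol, and the nitro member, -62.0 kcal/mol, about the same.

Next comes geometry at the saddle point. C8-O4 is one of the two new bonds, and I read it by the pairs from above. The optimised structures have C8-O4 measuring 2.14 Å at the transition state of the cyano member and C8-O4 measuring 2.13 Å at the transition state of the nitro member. The other pair has C8-O4 measuring 2.16 Å at the transition state of the methoxy member and C8-O4 measuring 2.15 Å at the transition state of the fluoro member.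

Then charge, and a note for that and for everything on bonds below: bond orders are Wiberg bond orders in the IAO basis and charges are IAO charges, at B3LYP-D3(BJ)/def2-SVP. C8 is the chain end that bonds to O4, so it is the atom to ask about here. On this atom the calculation finds a charge of 0.22 e on C8 at the transition state of the cyano member and a charge of 0.22 e on C8 at the transition state of the nitro member. The other pair carries a charge of 0.18 e on C8 at the transition state of the methoxy member and a charge of 0.20 e on C8 at the transition state of the fluoro member. And what about N6, the reacting atom closest to the para group? The first pair shows a charge of -0.22 e on N6 at the transition state of the cyano member and a charge of -0.22 e on N6 at the transition state of the nitro member. The second pair shows a charge of -0.22 e on N6 at the transition state of the methoxy member and a charge of -0.22 e on N6 at the transition state of the fluoro member.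

Final question: how far has each new bond come on the way to the ring? As for the place of the saddle point on the path, the transition state is early in all four members. Bond by bond, C8-O4 has made 19% of its change in bond order at the transition state of the cyano member, and C8-O4 has made 19% of its change in bond order at the transition state of the nitro member. In the other pair, C8-O4 has made 19% of its change in bond order at the transition state of the methoxy member, and C8-O4 has made 19% of its change in bond order at the transition state of the fluoro member. Turning to the second new bond, N6-C2 has made 28% of its change in bond order at the transition state of the cyano member, and N6-C2 has made 28% of its change in bond order at the transition state of the nitro member. For the other pair, N6-C2 has made 30% of its change in bond order at the transition state of the methoxy member, and N6-C2 has made 30% of its change in bond order at the transition state of the fluoro member.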